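On one side stands `COC(=O)[C:4](C#N)=[N+:5]=[N-:2]`. Its carbon C4 carries a cyano group and a methyl ester group and is doubly bonded to N5, which bears a formal positive charge. N5 is in turn doubly bonded to the terminal nitrogen N2, which bears a formal negative charge. On the other side stands `N#C[C:6]#[C:9]C#N`, with the triple bond C6-C9 at its centre and one cyano group on each of C6 and C9.

Which bonds have to change? Setting the two ends of the reaction side by side as drawn, C4-C6 forms and N2-C9 forms, and a ring of five atoms closes: C4, N5, N2, C9, C6. C4-N5 drops to a single bond. C6-C9, triple in the drawing of `N#CC#CC#N`, is a double bond in `COC(=O)[C@:4]1(C#N)[N:5]=[N:2][C:9](C#N)=[C:6]1C#N`. The formal charges on N5 and N2 are gone from the product, and every group named so far stays where it was. How high does the path climb, where does its top lie, how do the changes in the two new bonds stand to each other, and does an intermediate lie between the two ends?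

How far apart do the atoms of the two new bonds stand on the climb, and what is the energy there? Barriers are counted from the complex of the two partners; unless something else is named they are given in electronic energy, in the gas phase, at B3LYP-D3(BJ)/def2-SVP. In addition, bond orders are Wiberg bond orders in the IAO basis. The atoms to look at are C4 and C6, then N2 and C9. 26% into the stretch of the path in which the bonds change, the electronic energy at B3LYP-D3(BJ)/def2-SVP in the gas phase stands at 20.8 kcal/mol above the complex of the two partners; C4-C6 is 2.35 Å long (bond order 0.18), N2-C9 is 2.34 Å long (0.16).

Where does the top of the path lie? The transition state lies at 39% of the stretch of the path in which the bonds change, and judged by how far the bond changes have come, the transition state is early.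

How high is that top? For this step the calculation finds a barrier in electronic energy above the complex of the two partners at B3LYP-D3(BJ)/def2-SVP in the gas phase that comes to 22.9 kcal/mol. Beside it stands a barrier in electronic energy above the complex of the two partners at ωB97M-V/def2-TZVP//B3LYP-D3(BJ)/def2-SVP in the gas phase that comes to 23.9 kcal/mol.

What do the new bonds look like on the descent? Past the top, C4 and C6, then N2 and C9, are again the atoms to look at. 74% into the stretch of the path in which the bonds change, the electronic energy at B3LYP-D3(BJ)/def2-SVP in the gas phase stands at 4.4 kcal/mol above the complex of the two partners; C4-C6 is 1.75 Å long (bond order 0.79), N2-C9 is 1.83 Å long (0.73).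

Do the two new bonds change in one go, or one after the other? Each bond has its own midpoint on the path: C4-C6 is half changed at 50% of the stretch of the path in which the bonds change, and N2-C9 is half changed at 57% of that stretch.

Does the path pause at an intermediate between the two ends? In the calculation, the path has a single stage.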